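`C[C@H:2]([C:7](C(F)(F)F)=[O:5])[Si:1](C)(C)C`

Look at C2 and count what it carries: a methyl group, one hydrogen, the silicon Si1 and the carbonyl carbon C7. Those are four different groups, and the drawing gives C2 a defined configuration. What else is on Si1? Three methyl groups, which makes it a trimethylsilyl group. And on C7? The oxygen O5, joined by a double bond, and a trifluoromethyl group, beside its bond to C2. The molecule is a ketone with silicon on the carbon next to the carbonyl. Si1 and O5 share no bond as drawn, and C2 and C7 stand between them.

The reaction as drawn is `C[C@H:2]([C:7](C(F)(F)F)=[O:5])[Si:1](C)(C)C>>C/[CH:2]=[C:7](\C(F)(F)F)[O:5][Si:1](C)(C)C`. The step drawn here, read from left to right, is a 1,3-shift of a silyl group from carbon to oxygen.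

Which bonds must change from left to right? Take the silicon end: Si1-C2 breaks and Si1-O5 forms, and the three methyl groups stay on Si1 throughout. Now the carbon and oxygen atoms between: C2-C7 rises to a double bond and C7-O5 drops to a single bond. What do the reacting atoms bear in the product, a silyl enol ether? C2 holds its methyl group and its hydrogen, C7 holds the trifluoromethyl group, and O5 now links C7 to Si1. The stereocentre at C2 is gone, and the drawing gives the new double bond a defined geometry.

The geometries come from B3LYP-D3(BJ)/def2-SVP; the barriers, electronic energies in the gas phase, count from the reactant at its lowest located minimum. From B3LYP-D3(BJ)/def2-SVP to B3LYP-D3(BJ)/def2-TZVP this step's barrier goes from 34.5 kcal/mol to 33.3 kcal/mol: by -1.2 kcal/mol. That move has a median of -1.6 kcal/mol in its class (83 steps computed alike) and runs from -2.1 kcal/mol to -1.2 kcal/mol in eight of ten: this step lies at the upper edge of that span. The barrier at B3LYP-D3(BJ)/def2-SVP with the class's median added came within 0.5 kcal/mol of the barrier at B3LYP-D3(BJ)/def2-TZVP in eight of ten or more of these steps: allow for as much on a next step of the class. On this step itself 34.5 kcal/mol with the median added gives 32.9 kcal/mol, 0.4 kcal/mol from the 33.3 kcal/mol at B3LYP-D3(BJ)/def2-TZVP: within that allowance; without the median added the miss is 1.2 kcal/mol; this step is itself among the 83 steps counted.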